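`O=c1o[cH:5][c:6](C(F)(F)F)[cH:8][cH:3]1.CS[C:7]#[CH:1]>>CS[C:7]1=[CH:1][C@@H:5]2OC(=O)[C@H:3]1[CH:8]=[C:6]2C(F)(F)F`

`O=c1o[cH:5][c:6](C(F)(F)F)[cH:8][cH:3]1.CC(C)(C)[C:7]#[CH:1]>>CC(C)(C)[C:7]1=[CH:1][C@H:5]2OC(=O)[C@@H:3]1[CH:8]=[C:6]2C(F)(F)F`

The two reactions shown share their class: either one, taken from left to right as drawn, is a Diels-Alder reaction of a 2-pyrone with an alkyne.

One swap separates the two reactions: the group on C7. In the methylthio member it is methylthio, attached through sulfur; in the tert-butyl member it is tert-butyl, attached through its quaternary carbon.

Left-hand side, both members: a pyrone ring with a trifluoromethyl group on C6, plus a terminal alkyne, its triple bond running C7-C1, with the hydrogen on C1. The ring carbons C3 and C5 flank the rest of the diene: C3 sits next to the carbonyl carbon, C5 next to the ring oxygen.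

Right-hand side, both members: a single bicyclic molecule. Two bonds form, C3-C7 and C5-C1. No bond breaks outright. C7-C1 is triple on the left and double on the right. Reading the pyrone with double bonds at C3-C8 and C6-C5, each of those drops to a single bond, and C8-C6 rises to a double bond. The new bonds close a six-membered carbon ring through C3, C7, C1, C5, C6 and C8, and the ring oxygen and the carbonyl carbon now form a bridge between C3 and C5.

Where the changed group sits: directly on C7, an atom whose bonds change. On the left C7 is an alkyne carbon; on the right it is a ring alkene carbon, bonded to C3 and C1.

Lower means further towards the negative; at 1.0 kcal/mol or less apart, two reaction energies are too close to call; neither the kind of energy nor the level changes: each number is an electronic reaction energy at B3LYP-D3(BJ)/def2-SVP; the four numbers rest on the structures optimised in the gas phase; for both members the reaction energy is taken between the separate, relaxed molecules of the two sides, right-hand side less left-hand side.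

The methylthio member's reaction energy in the gas phase amounts to -42.2 kcal/mol, the tert-butyl member's to -39.8 kcal/mol; the methylthio member's reaction energy is the lower of the two, by 2.4 kcal/mol.

For the reaction energy in a conductor-like polarizable continuum model of acetonitrile the calculation returns -41.0 kcal/mol for the methylthio member and -38.5 kcal/mol for the tert-butyl member; the difference comes to 2.5 kcal/mol, and the lower value belongs to the methylthio member.

The tert-butyl member's reaction energy less the methylthio member's equals the energy of an exchange on paper, in which the tert-butyl member's reaction runs forwards and the methylthio member's backwards.

The methylthio member's reaction energy shifts by +1.2 kcal/mol between the gas phase and the conductor-like model of acetonitrile; the tert-butyl member's shifts by +1.3 kcal/mol; with its sign, the difference is +2.4 kcal/mol before and +2.5 kcal/mol after the change, 0.1 kcal/mol apart.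

Within the class (533 counted pairs from 315 reactions), signs aside, the median is 2.0 kcal/mol for a reaction energy's shift and 0.5 kcal/mol for a difference's change, and 0.9 kcal/mol bounds the change in eight pairs out of ten; for the 414 pairs that can be ranked in the gas phase, the ranking in the conductor-like model of acetonitrile is the same in 383, reversed in none and too close to call in 31; this pair was itself counted.

On a further pair from this class, take the difference in the conductor-like model of acetonitrile to be its value in the gas phase: within 0.9 kcal/mol of that value eight times out of ten; of the 414 ranked pairs the ranking survives in 383; the 0.5 kcal/mol of a difference compares with 2.0 kcal/mol for a reaction energy on its own: at least double; the counts compare one setting with the other and give no verdict on the continuum model.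

Carried over unchanged, this pair's difference would be off by 0.1 kcal/mol, within the 0.9 kcal/mol allowed; the ranking is the same both times: the methylthio member lies lower in the gas phase and in the conductor-like model of acetonitrile.

How often such an estimate holds was counted on some computed cases of the class; for further cases it may hold less often.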